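The reaction `[H]/N=[C:9]1\O[C:5]1(C)/[CH:6]=[N:2]/N>>[H]/N=[c:9]1\o[c:5](C)[cH:6][n:2]1N` asks for one bond to be made, N2-C9, and one to be broken, C9-C5. In the same step N2-C6 drops to a single bond and C5-C6 gains double-bond character.

The reactant is built around a three-membered ring of C9, C5 and one oxygen atom. C9 carries an exocyclic imine nitrogen with its hydrogen. C5 carries a methyl group and a side chain in which C6 is doubly bonded to N2, and N2 bears an amino group. In the product, the oxygen atom belongs to a five-membered ring of C9, C5, C6 and N2 as well as itself. The methyl group remains on C5, the amino group on N2 and the imine nitrogen on C9. Read from the drawings, C9 exchanges C5 for N2 as a bonding partner, while the oxygen atom stays bonded to both C9 and C5.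

The saddle point of this step and the minima on both sides were optimised at B3LYP-D3(BJ)/def2-SVP, and at that saddle point the reacting atoms form a ring of four atoms. M06-2X/def2-TZVP and ωB97M-V/def2-TZVP enter as single points on those same structures. Two questions are open for this one step. What does moving from the level of the geometry to each of the other two do to the barrier? And how high does the saddle point stand at each of the three levels?

The level is B3LYP-D3(BJ)/def2-SVP in the gas phase and the energies are given in electronic energy, unless something else is named; a barrier is counted from the minimum at the reactant end of the path. The shifts come ahead of the barriers themselves. Taking the levels one functional after another, going from B3LYP-D3(BJ)/def2-SVP to M06-2X/def2-TZVP//B3LYP-D3(BJ)/def2-SVP, in electronic energy in the gas phase, raises the barrier, counted from the minimum at the reactant end of the path, by 1.7 kcal/mol. For the second single-point level, going from B3LYP-D3(BJ)/def2-SVP to ωB97M-V/def2-TZVP//B3LYP-D3(BJ)/def2-SVP, in electronic energy in the gas phase, raises the barrier, counted from the minimum at the reactant end of the path, by 1.7 kcal/mol. The barriers now stand in the same sequence, opening with the level of the geometry. Keeping the structures of the saddle point and of the minima on both sides as B3LYP-D3(BJ)/def2-SVP gave them, the barrier in electronic energy above the minimum at the reactant end of the path in the gas phase is 49.1 kcal/mol at B3LYP-D3(BJ)/def2-SVP, 50.8 kcal/mol at M06-2X/def2-TZVP and 50.8 kcal/mol at ωB97M-V/def2-TZVP.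

The other end of the path remains. What separates the minimum of the five-membered product from that of the three-membered reactant? The calculation assigns the step a -34.8 kcal/mol reaction energy in electronic energy between the minima at the two ends of the path at B3LYP-D3(BJ)/def2-SVP in the gas phase. With the first of the single-point levels comes a -35.2 kcal/mol reaction energy in electronic energy between the minima at the two ends of the path at M06-2X/def2-TZVP//B3LYP-D3(BJ)/def2-SVP in the gas phase. The second brings a -34.1 kcal/mol reaction energy in electronic energy between the minima at the two ends of the path at ωB97M-V/def2-TZVP//B3LYP-D3(BJ)/def2-SVP in the gas phase.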